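Start with the groups around the reacting atoms in the reaction as drawn, a methyl group on one end of a carbon-carbon double bond and a boron atom in a ring on the methylene carbon next to its other end: `C/[CH:5]=[CH:7]/[CH2:1][B:4]1OCCO1>>C[C@@H:5]([CH:7]=[CH2:1])[B:4]1OCCO1`. As drawn, from left to right, this step is a 1,3-borotropic shift of an allylboron compound.

What is the reactant, then? You have a chain of four carbons with the double bond in its middle, between C5 and C7. C5 carries the methyl group and one hydrogen, and C7 carries one hydrogen. C1 is the methylene carbon, with two hydrogens, bonded to C7 on one side and to B4 on the other.

And what does B4 carry? It has three neighbours: C1 and two oxygens. Those oxygens are joined to each other through two methylene groups, and that closes a ring of five atoms: boron, two oxygens and two carbons.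

Which bonds change? Four of them, all among B4, C1, C7 and C5. The B4-C5 bond forms and the B4-C1 bond breaks. The C1-C7 bond rises to a double bond, and the C7-C5 bond drops to a single bond. Every hydrogen stays on its carbon, and B4 keeps both of its oxygens, so the ring comes through as drawn.

What is new in the product? C5 now bears B4 alongside the methyl group, its hydrogen and C7, and it is a stereocentre as drawn. C1 is now the methylene end of a vinyl group.

Gas phase, electronic energies, barriers from the reactant at its lowest located minimum; the geometries come from B3LYP-D3(BJ)/def2-SVP. This step's barrier is 44.2 kcal/mol at B3LYP/def2-SVP and 42.6 kcal/mol at B3LYP-D3(BJ)/def2-SVP: it moves by -1.6 kcal/mol. Over 49 steps of the class, computed alike, that change has a median of -2.5 kcal/mol; its middle eight tenths run from -3.0 kcal/mol to -1.6 kcal/mol: this step lies at the upper edge of that span. What to allow for on a next step of this class computed alike: 0.9 kcal/mol around the barrier at B3LYP/def2-SVP with the class's median added, as in eight of ten or more of these steps. For this step too the sum came within the allowance: 41.7 kcal/mol, 0.9 kcal/mol from its barrier at B3LYP-D3(BJ)/def2-SVP; without the median added the miss is 1.6 kcal/mol; this step is itself among the 49 steps counted.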